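`Cl[C:3]1=[CH:9][CH:6]=[CH:7]C1.CC/[CH:1]=[CH:4]/C=O>>CC[C@H:1]1[C@@H:7]2C[C@@:3](Cl)([CH:9]=[CH:6]2)[C@@H:4]1C=O`

`Cl[C:3]1=[CH:9][CH:6]=[CH:7]C1.CO/[CH:1]=[CH:4]/C=O>>CO[C@H:1]1[C@@H:7]2C[C@@:3](Cl)([CH:9]=[CH:6]2)[C@@H:4]1C=O`

Read from left to right, both reactions drawn here are of one class: each is a Diels-Alder reaction.

What stays the same in both reactions is the diene, a five-membered carbon ring that carries chlorine on C3, has its double bonds at C3-C9 and C6-C7, and closes through a methylene group joining C3 to C7. Also common to both is the formyl group on C4 of the dienophile, whose double bond is C4-C1. In the ethyl member and the methoxy member alike, two bonds form, C3-C4 and C7-C1, and no bond breaks. In the same step, C3-C9, C6-C7 and C4-C1 each drop to a single bond, while C9-C6 rises to a double bond. One group is changed: the ethyl member has an ethyl group on C1, and the methoxy member has a methoxy group there, attached through its oxygen. That group sits directly on an atom that gains a bond, C1 being one end of the new C7-C1 bond. Each product has a norbornene skeleton: a new six-membered ring of C3, C9, C6, C7, C1 and C4, bridged by the methylene group, with chlorine on the bridgehead C3, formyl on C4 and the changed group on C1.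

All barriers here are electronic energies in the gas phase; one set of geometries, from B3LYP-D3(BJ)/def2-SVP, serves both levels; both members' barriers are counted from the separated molecules; no lower barrier is named where the two lie within 1.0 kcal/mol. The members are compared by their exo transition states, and the endo ones are left out.

At B3LYP-D3(BJ)/def2-SVP one finds a barrier of 8.8 kcal/mol for the ethyl member and of 14.9 kcal/mol for the methoxy member; the ethyl member's is the lower by 6.1 kcal/mol.

At ωB97M-V/def2-TZVP the calculation gives 15.7 kcal/mol for the ethyl member and 21.8 kcal/mol for the methoxy member, a gap of 6.1 kcal/mol with the ethyl member as the lower.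

Going from B3LYP-D3(BJ)/def2-SVP to ωB97M-V/def2-TZVP, the barrier of the ethyl member moves by +6.9 kcal/mol, that of the methoxy member by +6.9 kcal/mol: taken as the methoxy member's barrier less the ethyl member's, the gap is +6.1 kcal/mol before the change and after, no move to the tenth.

Among 3,504 counted pairs that 3,747 reactions of the class form, the same change of level moves a barrier by 6.8 kcal/mol in the median and a pair's gap by 0.4 kcal/mol, sizes without sign; eight of ten gaps move by 0.8 kcal/mol or less; 2,050 of the pairs have a gap that is called at B3LYP-D3(BJ)/def2-SVP: at ωB97M-V/def2-TZVP the order is kept in 1,708 of these, turned round in 3 and too close to call in 339; this pair is among those counted.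

For a further pair of this class, the gap at ωB97M-V/def2-TZVP is estimated as the gap at B3LYP-D3(BJ)/def2-SVP, plus or minus 0.8 kcal/mol in eight cases of ten; a barrier by itself moves by 6.8 kcal/mol in the median, at least twice as far as a gap (0.4 kcal/mol); these numbers leave aside how near either level comes to the truth.

This pair's gap moves by 0.0 kcal/mol, within the 0.8 kcal/mol that eight of ten keep; the ethyl member has the lower barrier at B3LYP-D3(BJ)/def2-SVP and at ωB97M-V/def2-TZVP alike: the order holds.

How often such an estimate holds was counted on some computed cases of the class; for further cases it may hold less often.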